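When `C=[N+]1CCC(=O)[N-]1` meets `C#CC(C)(C)C`, which alkyne carbon bonds to nitrogen and which to carbon?

Good question, and the answer starts from the drawings. Both paths begin from the same two molecules, `O=C1CC[N+:1](=[CH2:3])[N-:5]1` and `CC(C)(C)[C:7]#[CH:8]`, and they part in which alkyne carbon goes to which end of the reacting chain. The ring of the cationic-looking partner has five atoms: a carbonyl carbon, two methylene carbons and two nitrogens. N1 bears a formal positive charge and a double bond to the methylene carbon C3, outside the ring. N5 bears a formal negative charge and is bonded to the carbonyl carbon. The chain C3, N1, N5 is the part that reacts, and its two ends are C3 and N5. The alkyne offers C7, which carries the tert-butyl group, and C8, which carries a hydrogen.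

One path is drawn as `O=C1CC[N+:1](=[CH2:3])[N-:5]1.CC(C)(C)[C:7]#[CH:8]>>CC(C)(C)[C:7]1=[CH:8][CH2:3][N:1]2CCC(=O)[N:5]21`. Here C3-C8 forms and N5-C7 forms, and the substituted carbon ends up on nitrogen. The other path is drawn as `O=C1CC[N+:1](=[CH2:3])[N-:5]1.CC(C)(C)[C:7]#[CH:8]>>CC(C)(C)[C:7]1=[CH:8][N:5]2C(=O)CC[N:1]2[CH2:3]1`. Here C3-C7 forms and N5-C8 forms, and the substituted carbon ends up on carbon. On each path two bonds form and a new five-membered ring closes. Each product is a pair of five-membered rings that share the nitrogen-nitrogen bond. On both paths C3-N1 drops to a single bond, and C7-C8 goes from the drawn triple bond to a drawn double bond.

Three questions are open. How far has each new bond come at its transition state? How high is each barrier? And in what do the two transition states differ?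

Before we look at the transition states, a note on terms: by bond order is meant the Wiberg bond order in the IAO basis, by charge the IAO charge, at B3LYP-D3(BJ)/def2-SVP. Begin with the pair of forming bonds on the path that puts the substituted carbon on nitrogen. The optimised structure shows 2.10 Å for C3-C8 and 2.53 Å for N5-C7 at the transition state of the substituted carbon at nitrogen path. Which of these two has come further? At the transition state of the substituted carbon at nitrogen path, N5-C7 is less advanced than C3-C8. Now turn to the other path, where C3 meets C7 and N5 meets C8. Its saddle point has 2.25 Å for C3-C7 and 2.22 Å for N5-C8 at the transition state of the substituted carbon at carbon path. Where do these structures stand on the way from the starting molecules to the products? The transition state is early in both paths.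

Next comes the question of height. Energies are given in electronic energy at ωB97M-V/def2-TZVP//B3LYP-D3(BJ)/def2-SVP in the gas phase and a barrier is counted from the separated molecules, unless something else is named. In the calculation, from the substituted carbon at carbon path to the substituted carbon at nitrogen path the barrier in electronic energy above the separated molecules at ωB97M-V/def2-TZVP//B3LYP-D3(BJ)/def2-SVP in the gas phase goes down by 1.7 kcal/mol, from 11.3 kcal/mol to 9.6 kcal/mol. The substituted carbon at nitrogen path is favoured over the substituted carbon at carbon path, of the paths computed.

What sets the two transition states apart? Go through the atoms one at a time, and begin with the methylene end of the chain. The charge on C3 at the transition state of the substituted carbon at nitrogen path, -0.15 e, is more positive than that at the transition state of the substituted carbon at carbon path, -0.18 e. And what about N5, the other end of the chain? The charge on N5 at the transition state of the substituted carbon at carbon path, -0.29 e, is more positive than that at the transition state of the substituted carbon at nitrogen path, -0.32 e. What do the two alkyne carbons carry? The calculation places 0.02 e on C7 at the transition state of the substituted carbon at nitrogen path, beside -0.27 e on C8. The rival structure has -0.09 e on C7 at the transition state of the substituted carbon at carbon path, beside -0.19 e on C8.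

Now look past the saddle points to the two products. The reaction energy in electronic energy between the separate, relaxed molecules of the two sides at ωB97M-V/def2-TZVP//B3LYP-D3(BJ)/def2-SVP in the gas phase on the substituted carbon at carbon path, -58.1 kcal/mol, is higher than that on the substituted carbon at nitrogen path, -59.5 kcal/mol. A second pair of barriers comes from the level of the geometries, for the reader to set beside the gap above: the barrier in electronic energy above the separated molecules at B3LYP-D3(BJ)/def2-SVP in the gas phase on the substituted carbon at carbon path, 7.2 kcal/mol, is higher than that on the substituted carbon at nitrogen path, 3.8 kcal/mol.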